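Start with what you can read off the drawing, the groups on and next to the reacting atoms: `NC[CH:9](C[CH:5]=[O:6])[OH:3]>>NC[C:9](C[CH2:5][OH:6])=[O:3]`. The steps classed with this one are steps that start from one molecule, taken from two public data sets and computed anew; they share one pattern of bonds with it: a carbon-hydrogen bond forms, a hydrogen-oxygen bond forms, a carbon-hydrogen bond breaks, a hydrogen-oxygen bond breaks, a carbon-oxygen single bond becomes a double bond and a carbon-oxygen double bond becomes a single bond. The class takes in which changing bonds share an atom and leaves out all else in a structure; in size the members go up to 10 non-hydrogen atoms.

What does C9 carry? It is the carbon of a secondary alcohol: it bears O3 with its hydrogen H3, its own hydrogen H9, an aminomethyl group and a methylene group. That methylene carbon is the one atom between C9 and C5. And C5? It is the carbon of an aldehyde, double-bonded to O6 and bearing one hydrogen. The reactant is a chain of four carbons with a primary amine at one end, an aldehyde at the other and the secondary alcohol on the carbon next to the amine's carbon.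

Which bonds change? C9-H9 breaks and C5-H9 forms, which hands H9 from C9 to C5. O3-H3 breaks and O6-H3 forms, which hands H3 from O3 to O6. C9-O3 rises to a double bond, and C5-O6 drops to a single bond. What do the reacting atoms make at the saddle point? They form a ring of six atoms: C9, H9, C5, O6, H3 and O3. What is new in the product is a ketone at C9, with the aminomethyl group on it, and a primary alcohol at C5.

B3LYP-D3(BJ)/def2-SVP for energies, geometries and harmonic frequencies alike, an ideal gas at 298.15 K and 1 atm; in this class one molecule passes through the saddle point, and barriers count from the minimum at the reactant end of the path. Zero-point energy, thermal enthalpy and entropy all change on the way up; the first two changes, and minus the temperature times the third, make the electronic barrier a free energy of activation. For this step the calculation gives 53.9 kcal/mol in electronic energy and 49.9 kcal/mol in free energy: its correction is -4.0 kcal/mol. 76 steps of the class are counted: their median correction is -3.2 kcal/mol, and four of five run from -4.3 kcal/mol to -2.5 kcal/mol; this step's correction lies inside that range. With 3.2 kcal/mol taken off, the electronic barrier met the barrier in free energy within 1.1 kcal/mol in at least four of five counted steps; the same serves for a further step of the class. What the median correction gives here, 50.7 kcal/mol, misses the computed 49.9 kcal/mol by 0.8 kcal/mol: inside the margin.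

How often such an estimate holds was counted on some computed cases of the class; for further cases it may hold less often.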